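Benzene rings sit at both ends of this molecule, and a saturated oxygen ring sits between them, tied to one through an ester and to the other through an ether. On the board we have `c1(c(O)cc(cc1O)C(=O)[O:11][C@H:2]1[C@@H:6]([C@H:8]([C@@H:7]([O:3][C@@H:9]1[CH2:4]O)[O:10]c1ccc(O)cc1)[OH:5])[OH:1])O`. The origin of both geometries and energies is OrbMol v2 (a neural network potential). Let us look at the central ring, C2-C9-O3-C7-C8-C6, the part that moves. What happens here is a tetrahydropyran ring leaving its chair. Now we walk around that ring and read what it carries. C2 holds the ester oxygen O11, which leads to the trihydroxybenzoyl group. Next along, C9 holds the hydroxymethyl carbon C4 and sits beside the ring oxygen O3. On the far side of O3, C7 binds O10, which leads to the hydroxyphenyl group. C8 and C6 complete the circuit, carrying the hydroxyl oxygens O5 and O1. The drawing gives us the bonds and the stereocentres, yet it leaves the shape of the ring open. Which way does each group point in the chair? What form does the ring reach, how far does it pucker along the way, and what does the trip cost? In the chair, O11 on C2 is equatorial, C4 on C9 is equatorial, O10 on C7 is equatorial, O5 on C8 is equatorial and O1 on C6 is equatorial. The potential was fitted to ωB97M-V with def2-TZVPD. We now follow the ring through the motion, with both benzene rings riding along on their links. A chair lies at the start and a boat-like form at the end. The ring's puckering amplitude is 0.58 Å in the chair, 0.58 Å at the top and 0.72 Å in the boat-like form. Numbers mean gas-phase electronic energy, measured from the first minimum. The ring reaches the top over a barrier of 8.1 kcal/mol. The barrier belongs to one starting conformer. The end lies 7.0 kcal/mol above the start, and a return barrier of 1.1 kcal/mol guards that form. The step ends short of the inverted chair, which was not computed.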